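`CCC[CH2:7][OH:4].N#Cc1cccc([CH:1]=[O:9])c1>>CCC[CH:7]=[O:4].N#Cc1cccc([CH2:1][OH:9])c1`

`CCC[CH2:7][OH:4].Clc1ccccc1[CH:1]=[O:9]>>CCC[CH:7]=[O:4].Clc1ccccc1[CH2:1][OH:9]`

The two reactions drawn here belong to one class: read from left to right, each is an uncatalysed transfer of two hydrogens from an alcohol to a carbonyl group.

Both reactions start from the same alcohol, and the same atoms react in each. The alcohol is butanol, a straight four-carbon chain. C7 is its end carbon and carries O4, O4 carries H4, and H7 is one of the two hydrogens on C7. The partner is an aromatic aldehyde: C1 is the aldehyde carbon, double-bonded to O9 and attached to a benzene ring.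

In the 3-cyanophenyl member and the 2-chlorophenyl member alike, two bonds form and two break. H7-C1 and H4-O9 form; H7-C7 and O4-H4 break. C7-O4 rises to a double bond, and C1-O9 drops to a single bond.

What differs is the group on C1. The ring sits directly on C1, an atom that gains a bond. In the 3-cyanophenyl member, a cyano group stands on the ring with one ring carbon between it and the ring carbon attached to C1. In the 2-chlorophenyl member, a chlorine atom stands on the ring carbon right next to the one attached to C1. Neither the cyano group nor the chlorine atom sits on a reacting atom.

Each reaction gives butanal, in which C7 is the aldehyde carbon, double-bonded to O4. The other product is a benzyl alcohol: C1 carries the former H7 and O9, O9 carries the former H4, and the ring keeps its cyano group or chlorine atom.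

Every barrier below is an electronic energy in the gas phase; the geometries come from B3LYP-D3(BJ)/def2-SVP for both levels; either member's barrier starts from the separated molecules; two barriers that lie 1.0 kcal/mol or less apart count as too close to call.

At B3LYP-D3(BJ)/def2-SVP one finds a barrier of 18.6 kcal/mol for the 3-cyanophenyl member and of 16.5 kcal/mol for the 2-chlorophenyl member; the 2-chlorophenyl member's is the lower by 2.1 kcal/mol.

The 3-cyanophenyl member's barrier stands at 26.5 kcal/mol and the 2-chlorophenyl member's at 24.7 kcal/mol at ωB97M-V/def2-TZVP; the gap is 1.8 kcal/mol, and the lower barrier is the 2-chlorophenyl member's.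

Between B3LYP-D3(BJ)/def2-SVP and ωB97M-V/def2-TZVP the two barriers move by +7.9 kcal/mol (the 3-cyanophenyl member) and +8.2 kcal/mol (the 2-chlorophenyl member); with its sign, as the 2-chlorophenyl member's barrier less the 3-cyanophenyl member's, the gap reads -2.1 kcal/mol and then -1.8 kcal/mol: a move of 0.3 kcal/mol.

For the 271 pairs counted in this class, which 267 reactions make up, by size, the median move is 9.2 kcal/mol for a barrier and 0.4 kcal/mol for a gap, and eight gaps of ten move by 0.9 kcal/mol or less; of the 163 pairs with a called gap at B3LYP-D3(BJ)/def2-SVP the order is the same at ωB97M-V/def2-TZVP for 126, the other way round for none and too close to call for 37; the class's count takes in this pair too.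

If a further pair of this class is in question, what the gap is at B3LYP-D3(BJ)/def2-SVP serves as the estimate at ωB97M-V/def2-TZVP, and eight of ten stay within 0.9 kcal/mol of that; the barriers themselves move at least twice as far: 9.2 kcal/mol in the median against 0.4 kcal/mol; these numbers are on the change of level alone, not on how true either level is.

Worked on this pair: a move of 0.3 kcal/mol, within the allowance of 0.9 kcal/mol; the order of the two holds, with the 2-chlorophenyl member the lower at B3LYP-D3(BJ)/def2-SVP as at ωB97M-V/def2-TZVP.

How often such an estimate holds was counted on some computed cases of the class; for further cases it may hold less often.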